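`C[Si](C)(C)/[C:4](=[CH:5]/[C:1](C)=[N:3]/C)[CH3:9]`

The reactant carries two groups on C4: a trimethylsilyl group and the methyl carbon C9, which bears H9. C4 is double-bonded to C5, and C5 is joined to C1. C1 carries a methyl group of its own and is double-bonded to N3, which also bears a methyl group. Written out, the step is `C[Si](C)(C)/[C:4](=[CH:5]/[C:1](C)=[N:3]/C)[CH3:9]>>C[Si](C)(C)[C:4](/[CH:5]=[C:1](/C)[NH:3]C)=[CH2:9]`. H9 passes from C9 to N3. The H9-C9 bond breaks and the H9-N3 bond forms, C9-C4 and C5-C1 rise to double bonds, and C4-C5 and C1-N3 drop to single bonds. The step drawn here, read from left to right, is a [1,5] sigmatropic shift of hydrogen from a methyl group, cis to the imine carbon and facing the lone pair of nitrogen, to the nitrogen of a 1-azadiene, giving a dienamine.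

The forecaster mistook the C9 methyl, which is allylic, for an unactivated one, and reasoned that a tight cycle would force a carbon-hydrogen bond of that methyl to stretch considerably. It argued that a strong forming nitrogen-hydrogen bond and a basic nitrogen would soften this somewhat. The forecaster expected little electronic help from the trimethylsilyl group. Turning an imine into an enamine should cost energy. The new conjugated diene and the nitrogen lone pair should pay some of that back, while the reactant would already enjoy conjugation of its own. The forecaster concluded that the product would lie above the reactant.

Here the level is ωB97M-V/def2-TZVP//B3LYP-D3(BJ)/def2-SVP in the gas phase, energies are told in electronic energy and a barrier is measured from the reactant at its lowest located minimum, save where something else is named. The calculation arrives at a barrier of 27.6 kcal/mol at ωB97M-V/def2-TZVP//B3LYP-D3(BJ)/def2-SVP in the gas phase, in electronic energy, above the reactant at its lowest located minimum. The blind forecast of 33.0 kcal/mol for the barrier in electronic energy above the reactant at its lowest located minimum at ωB97M-V/def2-TZVP//B3LYP-D3(BJ)/def2-SVP in the gas phase proved 5.4 kcal/mol too high.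

The next term on the ladder is zero-point energy, and the saddle point then stands at a barrier of 25.0 kcal/mol at ωB97M-V/def2-TZVP//B3LYP-D3(BJ)/def2-SVP in the gas phase, in electronic energy with zero-point energy, above the reactant at its lowest located minimum. Thermal terms lead on to a barrier of 24.4 kcal/mol at ωB97M-V/def2-TZVP//B3LYP-D3(BJ)/def2-SVP in the gas phase, in enthalpy, above the reactant at its lowest located minimum. The step to free energy yields a barrier of 25.9 kcal/mol at ωB97M-V/def2-TZVP//B3LYP-D3(BJ)/def2-SVP in the gas phase, in free energy (harmonic, 1 atm), above the reactant at its lowest located minimum. The treatment of low modes after Grimme places each vibration's entropy between that of a harmonic oscillator and that of a free rotor, the closer to the rotor the softer the vibration, while zero-point energy and enthalpy stay harmonic. That treatment brings a barrier of 25.7 kcal/mol at ωB97M-V/def2-TZVP//B3LYP-D3(BJ)/def2-SVP in the gas phase, in free energy (low modes after Grimme, 1 atm), above the reactant at its lowest located minimum. The standard state comes next, and the harmonic treatment there has a barrier of 25.9 kcal/mol at ωB97M-V/def2-TZVP//B3LYP-D3(BJ)/def2-SVP in the gas phase, in free energy (harmonic, 1 M), above the reactant at its lowest located minimum. With low modes treated after Grimme, the same standard state brings a barrier of 25.7 kcal/mol at ωB97M-V/def2-TZVP//B3LYP-D3(BJ)/def2-SVP in the gas phase, in free energy (low modes after Grimme, 1 M), above the reactant at its lowest located minimum.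

The starting point of the count is a choice as well. From the minimum at the reactant end of the path, the climb comes out as a barrier of 27.6 kcal/mol at ωB97M-V/def2-TZVP//B3LYP-D3(BJ)/def2-SVP in the gas phase, in electronic energy, above the minimum at the reactant end of the path.

Where does the step lead? The step ends with a reaction energy of 1.9 kcal/mol at ωB97M-V/def2-TZVP//B3LYP-D3(BJ)/def2-SVP in the gas phase, in electronic energy, between the minima at the two ends of the path. The other count brings a reaction energy of 1.9 kcal/mol at ωB97M-V/def2-TZVP//B3LYP-D3(BJ)/def2-SVP in the gas phase, in electronic energy, between the reactant and the product, each at its lowest located minimum. The geometry level gives a reaction energy of 0.9 kcal/mol at B3LYP-D3(BJ)/def2-SVP in the gas phase, in electronic energy, between the minima at the two ends of the path. The blind forecast of 3.0 kcal/mol for the reaction energy in electronic energy between the reactant and the product, each at its lowest located minimum at ωB97M-V/def2-TZVP//B3LYP-D3(BJ)/def2-SVP in the gas phase proved 1.1 kcal/mol too high, which counts as a hit.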